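`CC(=O)[N-:8]/[N+:9](C)=[N:1]/C.C[C:2](CC#N)=[CH2:7]`

The bonds to be made, N1-C7 and N8-C2, and the double bonds to be given up, N1-N9 and C7-C2, all stand in this reaction: `CC(=O)[N-:8]/[N+:9](C)=[N:1]/C.C[C:2](CC#N)=[CH2:7]>>CC(=O)[N:8]1[N:9](C)[N:1](C)[CH2:7][C@:2]1(C)CC#N`. As drawn, from left to right, this step is a 1,3-dipolar cycloaddition of an azimine to an alkene. The azimine is a chain of three nitrogens. N8 at one end carries the acetyl group and the formal negative charge. N9 in the middle carries a methyl group and the formal positive charge, and it is double-bonded to N1. N1 at the other end carries a methyl group of its own. The alkene has its double bond at the end of the chain. C7 is a bare methylene end with two hydrogens and no substituent. C2 is the inner carbon, and it carries a methyl group and a cyanomethyl arm, a methylene with the cyano group on it. The cyano group takes no part in the bond changes. The drawing pairs the ends: N1, with its methyl group, meets the bare carbon C7, and N8, with the acetyl group, meets the substituted carbon C2. N1-N9 drops to a single bond, and C7-C2 drops to a single bond. What is new in the product is a five-membered ring of three nitrogens and two carbons, closed by N1-C7 and N8-C2, with no formal charge left on N8 or N9. C2 now bears N8, C7, the methyl group and the cyanomethyl arm, and it is drawn as a stereocentre. Electronic energies in the gas phase, barriers from the separated molecules; both levels on geometries from B3LYP-D3(BJ)/def2-SVP. 12.5 kcal/mol at M06-2X/def2-TZVP, 11.4 kcal/mol at ωB97M-V/def2-TZVP: this step's barrier moves by -1.1 kcal/mol between the two. Over 154 steps of the class, computed alike, that change has a median of -0.6 kcal/mol; its middle eight tenths run from -1.4 kcal/mol to +0.2 kcal/mol: this step lies inside that span. The barrier at M06-2X/def2-TZVP with the class's median added came within 0.8 kcal/mol of the barrier at ωB97M-V/def2-TZVP in eight of ten or more of these steps: allow for as much on a next step of the class. On this step itself 12.5 kcal/mol with the median added gives 11.9 kcal/mol, 0.5 kcal/mol from the 11.4 kcal/mol at ωB97M-V/def2-TZVP: within that allowance.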